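Student: Can you walk me through what this thiophene nitrile oxide does with the trifluoromethyl alkene?

Tutor: Gladly, and we will take it slowly, starting from the drawing. Here is the reaction: `c1csc([C:9]#[N+:6][O-:1])c1.C[C:5](C)=[CH:3]C(F)(F)F>>C[C:5]1(C)[C:9](c2cccs2)=[N:6][O:1][C@@H:3]1C(F)(F)F`. Look at the left-hand partner. C9 carries the thiophene ring, joined through a ring carbon next to sulfur, and a triple bond links C9 to N6, which bears a positive formal charge. N6 also carries O1, which bears a negative formal charge. Now the right-hand partner. C5 carries two methyl groups, C3 carries one hydrogen and the trifluoromethyl group, and a double bond links C5 to C3. As drawn, from left to right, this step is a 1,3-dipolar cycloaddition of a nitrile oxide to an alkene.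

Now compare the two sides of the arrow, atom by atom. Two bonds form: C9-C5 and O1-C3. On the right, O1, N6, C9, C5 and C3 make up a ring of five atoms. The thiophene ring stays on C9, the two methyl groups stay on C5, and the trifluoromethyl group stays on C3, which is now bonded to O1. C9-N6 is drawn triple on the left and double on the right, and C5-C3 drops to a single bond. The formal charges on N6 and O1 are gone from the drawing on the right, and C3 is drawn there as a stereocentre. The drawing ends there; the path itself is for the calculation.

Two conventions come before any numbers. The setting, unless another is named: electronic energy, B3LYP-D3(BJ)/def2-SVP, the gas phase, with a barrier measured from the complex of the two partners. Also, by bond order is meant the Wiberg bond order in the IAO basis, by charge the IAO charge.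

Now watch two distances, C9-C5 and O1-C3, the bonds that are being made. 25% into the stretch of the path in which the bonds change, the electronic energy at B3LYP-D3(BJ)/def2-SVP in the gas phase stands at 18.0 kcal/mol above the complex of the two partners; C9-C5 is 2.33 Å long (bond order 0.19), O1-C3 is 2.29 Å long (0.17).

Where does the transition state lie? The transition state is reached at 36% of the stretch of the path in which the bonds change. How high does it stand? The calculation finds a barrier that comes to 19.0 kcal/mol in electronic energy above the complex of the two partners at B3LYP-D3(BJ)/def2-SVP in the gas phase. Beside it stands a barrier that comes to 21.1 kcal/mol in electronic energy above the complex of the two partners at ωB97M-V/def2-TZVP//B3LYP-D3(BJ)/def2-SVP in the gas phase. How far have the bond changes come at the transition state? Judged by how far the bond changes have come at the transition state, 29% on average (under 40% early, over 60% late), the transition state is early; the per cent of the stretch says where it lies on the way, which is another measure. The path runs in one stage.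

Then take C9-C5 and O1-C3 once more. 74% into the stretch of the path in which the bonds change, the electronic energy at B3LYP-D3(BJ)/def2-SVP in the gas phase stands at 0.8 kcal/mol above the complex of the two partners; C9-C5 is 1.75 Å long (bond order 0.79), O1-C3 is 1.87 Å long (0.67). At 74% of that stretch the path is not yet at its end: the energy there lies 31.6 kcal/mol above the minimum at the product end of the path. The step carries a reaction energy that comes to -30.8 kcal/mol in electronic energy between the minima at the two ends of the path at B3LYP-D3(BJ)/def2-SVP in the gas phase. This step's reaction energy is better taken from ωB97M-V/def2-TZVP, which on the same geometries gives -40.7 kcal/mol.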